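`O=[C:7]1[CH:6]=[C:4](O)[CH2:5]1`

Student: If I swap the amino group on a cyclobutenone for a hydroxy group, what happens to the ring opening?

Tutor: Begin with the ring of four atoms in which the bonds change: C4, C5, C6 and C7. In the hydroxy member the whole step is `O=[C:7]1[CH:6]=[C:4](O)[CH2:5]1>>O=[C:7]=[CH:6][C:4](O)=[CH2:5]`, and in the amino member it is `N[C:4]1=[CH:6][C:7](=O)[CH2:5]1>>N[C:4]([CH:6]=[C:7]=O)=[CH2:5]`. C7 is the carbonyl carbon, C5 the methylene carbon, C6 carries one hydrogen, and C4 carries the group that is varied. Read the drawings. C5-C7 breaks, and that opens the ring. C5-C4 rises to a double bond, C4-C6 drops to a single bond, and C7-C6 rises to a double bond. The product is an open chain with a ketene end at C7 and a methylene end at C5.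

Now, where does the change sit? The varied group stands on C4, an atom of the reacting ring. C4 is bonded to C5, one end of the bond that breaks, and it takes part in two of the bonds whose order changes. Nothing else differs between `O=C1C=C(O)C1` and `NC1=CC(=O)C1`.

That leaves several questions open. How high is each barrier? How long is the breaking bond at each saddle point? What charge sits on its two ends? Where does each step end in energy?

For the energies one convention is needed: what follows is electronic energy at ωB97M-V/def2-TZVP on geometries from B3LYP-D3(BJ)/def2-SVP in the gas phase wherever nothing else is named, with each barrier counted from the minimum at the reactant end of the path. On the barrier, the calculation finds that going from the amino member to the hydroxy member lowers the barrier in electronic energy above the minimum at the reactant end of the path at ωB97M-V/def2-TZVP//B3LYP-D3(BJ)/def2-SVP in the gas phase by 1.4 kcal/mol, from 25.6 kcal/mol to 24.2 kcal/mol.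

Next, the transition states. The bond to ask about is C5-C7. The calculation gives C5-C7 measuring 2.14 Å at the transition state of the hydroxy member, and it gives C5-C7 measuring 2.17 Å at the transition state of the amino member. As for the place of the saddle point along the path, the transition state is central in both members.

For the two ends of that bond a word on terms: by bond order is meant the Wiberg bond order in the IAO basis, by charge the IAO charge, at B3LYP-D3(BJ)/def2-SVP. According to the calculation, the two members are about the same in the charge on C5 and the charge on C7, all at the transition state.

Then the end of the step, the open-chain products `C=C(O)C=C=O` and `C=C(N)C=C=O`. The calculation finds that the reaction energy in electronic energy between the minima at the two ends of the path at ωB97M-V/def2-TZVP//B3LYP-D3(BJ)/def2-SVP in the gas phase for the amino member, 7.1 kcal/mol, is higher than that for the hydroxy member, 2.4 kcal/mol.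

Finally, the barriers at the level of the geometries themselves. There the calculation gives a barrier for the hydroxy member of 21.5 kcal/mol in electronic energy above the minimum at the reactant end of the path at B3LYP-D3(BJ)/def2-SVP in the gas phase. For the other ring it gives a barrier for the amino member of 23.1 kcal/mol in electronic energy above the minimum at the reactant end of the path at B3LYP-D3(BJ)/def2-SVP in the gas phase.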